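The forecaster thought at once of a six-membered cyclic array, in which it expected the hydroxyl hydrogen to cross to the terminal alkyne carbon in one pericyclic motion. What do the drawn structures themselves allow one to say? The starting alcohol is `N#C[C@H:8]([C:7]#[CH:5])[CH2:9][OH:1]`, and the step is `N#C[C@H:8]([C:7]#[CH:5])[CH2:9][OH:1]>>N#C[CH:8]=[C:7]=[CH2:5].[O:1]=[CH2:9]`. C8 carries the cyano group, the alkyne and the hydroxymethyl arm. O1-H1 breaks and C5-H1 forms. C9-C8 breaks, and the molecule falls into two fragments, `[CH2:5]=[C:7]=[CH:8]C#N` and `[CH2:9]=[O:1]`. O1-C9 rises to a double bond, as does C7-C8, and C5-C7 drops from a triple to a double bond. The reacting atoms O1, H1, C5, C7, C8 and C9 make up a ring of six.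

How high should the barrier be? The forecaster reasoned that such a fragmentation would be costly because a strong carbon-carbon sigma bond and an alkyne pi bond are traded for two pi bonds. It also expected the approach of the hydrogen to the alkyne carbon to be bent and therefore demanding. The forecaster argued that the cyano group on C8 should help, because it would stabilize by conjugation the character that C8 acquires as its bond to C9 lengthens. The forecaster concluded that the barrier would be reduced by this help and would still be high.

Where should the saddle point lie? The forecaster assumed that the step costs energy overall, and it reasoned that the transition state should therefore sit on the product side. It expected C9-C8 to be strongly stretched there and the hydroxyl hydrogen to be already on its way across. That pattern the forecaster judged to be late.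

What has to be known to test this? The geometry comes up for inspection before anything else. At the start the calculation gives an O1-H1 distance of 0.97 Å at the reactant end of the path and a C9-C8 distance of 1.56 Å. At the saddle point it gives C5-H1 at 1.40 Å and O1-H1 at 1.21 Å and C9-C8 at 2.20 Å at the transition state.

Distances alone do not tell how much bonding remains, and for that a definition is needed: by bond order is meant the Wiberg bond order in the IAO basis, by charge the IAO charge, at B3LYP-D3(BJ)/def2-SVP. With it, the calculation finds that the bond order of O1-H1 at the transition state, 0.46, is larger than that of C9-C8, 0.38. The new bond to carbon shows a C5-H1 bond order of 0.37 at the transition state. How far has each bond travelled? By the calculation, C5-H1 has made 41% of its change in bond order, O1-H1 has made 47% of its change in bond order, and C9-C8 has made 60% of its change in bond order. As the calculation has it, on average the three forming and breaking bonds stand at 49% of their change in bond order. Is there any pause on the way? According to the calculation, along the path the bonds change in one stage.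

Do the charges show a build-up on carbon? For the carbon that bears the cyano group the calculation gives C8 with a charge of -0.16 e at the reactant end of the path and then C8 with a charge of -0.24 e at the transition state.

Now the energies, and with them a convention: what follows is electronic energy at ωB97M-V/def2-TZVP on geometries from B3LYP-D3(BJ)/def2-SVP in the gas phase wherever nothing else is named, with each barrier counted from the minimum at the reactant end of the path. How much does the answer depend on the method? The calculation finds that on this one geometry the barrier in electronic energy above the minimum at the reactant end of the path in the gas phase comes to 35.1 kcal/mol at B3LYP-D3(BJ)/def2-SVP, 43.2 kcal/mol at M06-2X/def2-TZVP and 43.6 kcal/mol at ωB97M-V/def2-TZVP. For the overall balance it gives a reaction energy of 10.0 kcal/mol in electronic energy between the minima at the two ends of the path at ωB97M-V/def2-TZVP//B3LYP-D3(BJ)/def2-SVP in the gas phase.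

What became of each guess? On the height of the climb, the blind forecast of 41.0 kcal/mol for the barrier in electronic energy above the minimum at the reactant end of the path at ωB97M-V/def2-TZVP//B3LYP-D3(BJ)/def2-SVP in the gas phase came out 2.6 kcal/mol too low. On the hydroxyl bond, the blind forecast of 1.25 Å for O1-H1 at the transition state came out 0.04 Å too long, which counts as a hit. On the carbon-carbon bond, the forecast of 2.05 Å for C9-C8 came out 0.15 Å too short, which counts as a hit. On the place of the saddle point along the path, the blind forecast that the transition state would be late does not hold: the saddle point is central.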